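`C=C/[CH:6]=[N+:2](/C)[CH2-:5].C[C:1]#[C:3]CC#N>>C=C[C@H:6]1[N:2](C)[CH2:5][C:3](CC#N)=[C:1]1C`

`C/[N+:2]([CH2-:5])=[CH:6]/[C:10](C)=[O:9].C[C:1]#[C:3]CC#N>>C[N:2]1[CH2:5][C:3](CC#N)=[C:1](C)[C@H:6]1[C:10](C)=[O:9]`

Taken from left to right as drawn, the one reaction is a 1,3-dipolar cycloaddition of an azomethine ylide to an alkyne and so is the other.

Same in both: the alkyne, with a methyl group on C1 and a cyanomethyl group on C3, and the ylide core, with C6 double-bonded to N2, N2 joined to C5 and a methyl group on N2. Formal charges on the left: positive on N2, negative on C5. Each left-hand side is two separate molecules. Each right-hand side is one molecule, with a five-membered ring of N2, C5, C3, C1 and C6.

New on the right are two bonds, C6-C1 and C5-C3. C1-C3, a triple bond on the left, is a double bond in the ring on the right. C6-N2, a double bond on the left, is a single bond on the right, and the formal charges on N2 and C5 are gone. Every pair of atoms bonded on the left is still bonded on the right.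

The one changed group stands on C6: a vinyl group in the vinyl member, and in the acetyl member an acetyl group, attached through its carbonyl carbon C10, with O9 on C10. C6 is an atom whose bonds change, so on both sides of both reactions the group sits directly on such an atom, outside the ring on the right.

Lower means further towards the negative; at 1.0 kcal/mol or less apart, two reaction energies are too close to call; neither the kind of energy nor the level changes: each number is an electronic reaction energy at B3LYP-D3(BJ)/def2-SVP; one definition serves both members: right-hand side less left-hand side, taken between the separate, relaxed molecules of the two sides; structures are not part of the comparison: reactants and products are the gas-phase ones in both media.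

In the gas phase the vinyl member shows a reaction energy of -78.3 kcal/mol, the acetyl member one of -69.4 kcal/mol: a difference of 8.9 kcal/mol, and the vinyl member lies lower.

Taken in a conductor-like polarizable continuum model of toluene, the reaction energy is -76.1 kcal/mol in the vinyl member's case and -66.6 kcal/mol in the acetyl member's; the difference comes to 9.5 kcal/mol, and the lower value belongs to the vinyl member.

The difference, the acetyl member's reaction energy less the vinyl member's, is what a formal exchange would cost or give: the acetyl member's reaction forwards together with the vinyl member's backwards.

The step from the gas phase to the conductor-like model of toluene changes the reaction energy of the vinyl member by +2.2 kcal/mol and that of the acetyl member by +2.8 kcal/mol; the difference reads +8.9 kcal/mol in the gas phase and +9.5 kcal/mol in the conductor-like model of toluene and so changes by 0.6 kcal/mol.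

In this class, where 545 pairs of 374 reactions are counted, by size, reaction energies shift by 2.3 kcal/mol in the median and differences change by 0.4 kcal/mol; eight in ten differences change by no more than 0.8 kcal/mol; 468 pairs can be ranked in the gas phase, and in the conductor-like model of toluene the ranking is unchanged in 462, reversed in none and lost, as too close, in 6; that count includes this pair.

For a pair of the class that was not counted, carry the difference in the gas phase over unchanged; eight times out of ten the difference in the conductor-like model of toluene lies within 0.8 kcal/mol of that; the lower member stays the lower in 462 of 468 pairs that can be ranked; one reaction energy alone shifts by 2.3 kcal/mol in the median, at least double the 0.4 kcal/mol of a difference; the counts compare one setting with the other and give no verdict on the continuum model.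

Held against that rule, this pair's difference changes by 0.6 kcal/mol, within the rule's 0.8 kcal/mol; the vinyl member stays the lower member, in the gas phase and in the conductor-like model of toluene.

How often such an estimate holds was counted on some computed cases of the class; for further cases it may hold less often.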